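At the reactant end of the path, every bond of the bicyclic lactone is still in place, and the whole step as drawn is `COC(=O)[C@@:3]12C[C@@H](c3ccco3)[C@@H:2]([CH:1]=[CH:7]1)[O:6][C:5]2=O>>COC(=O)[C:3]1=[CH:7][CH:1]=[CH:2][C@H](c2ccco2)C1.O=[C:5]=[O:6]`. The step drawn here, read from left to right, is a retro-Diels-Alder loss of carbon dioxide from the bicyclic adduct of a 2-pyrone and an alkene. Read the left side with care. Three bridges join the bridgehead carbons C2 and C3: the alkene carbons C1 and C7, the lactone pair O6 and C5, and a third bridge made of a methylene carbon and the carbon that bears the furan ring. Any two of these bridges, with the bridgeheads, make a six-membered ring. The ester group sits on C3, and O6 sits on C2. Two bonds break, C3-C5 and C2-O6, and C5 leaves with its two oxygens as carbon dioxide. In that small molecule O6-C5 rises to a double bond. In the ring left behind, C3-C7 rises to a double bond, C7-C1 drops to a single bond and C1-C2 rises to a double bond. The right side is therefore a six-membered carbon ring with two double bonds, and the ester group stays on C3 and the furan ring stays on its own carbon.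

Two conventions apply to all that comes next. Unless something else is named, an energy here is an electronic energy at B3LYP-D3(BJ)/def2-SVP in the gas phase, and a barrier is counted from the minimum at the reactant end of the path. The charges are IAO charges and the bond orders are of Wiberg's kind, in the IAO basis.

Now look at the two bonds that have to break, C3-C5 and C2-O6: 5% into the stretch of the path in which the bonds change, the electronic energy at B3LYP-D3(BJ)/def2-SVP in the gas phase stands at 8.9 kcal/mol above the minimum at the reactant end of the path; C3-C5 is 1.56 Å long (bond order 0.88), C2-O6 is 1.64 Å long (0.79).

How high is the barrier to breaking C3-C5 and C2-O6? The calculation finds a 29.5 kcal/mol barrier in electronic energy above the minimum at the reactant end of the path at B3LYP-D3(BJ)/def2-SVP in the gas phase. Beside it stands a 36.9 kcal/mol barrier in electronic energy above the minimum at the reactant end of the path at ωB97M-V/def2-TZVP//B3LYP-D3(BJ)/def2-SVP in the gas phase.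

Where, on the way to losing C3-C5 and C2-O6, does the transition state lie? The transition state lies at 50% of the stretch of the path in which the bonds change. And how far have C3-C5, C2-O6 and the other changing bonds come there? Judged by how far the bond changes have come at the transition state, 54% on average (under 40% early, over 60% late), the transition state is central; the per cent of the stretch says where it lies on the way, which is another measure. Which of C2-O6 and C3-C5 has come further at that point? At the transition state, C2-O6 is further along than C3-C5.

Do C3-C5 and C2-O6 change together, or one after the other? Along the path C3-C5 lags behind C2-O6. In numbers, C2-O6 reaches half of its change at 38% of the stretch of the path in which the bonds change, and C3-C5 reaches half of its change at 57% of that stretch. The path runs in one stage.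

Then look again at the pair C3-C5 and C2-O6: 76% into the stretch of the path in which the bonds change, the electronic energy at B3LYP-D3(BJ)/def2-SVP in the gas phase stands at 20.3 kcal/mol above the minimum at the reactant end of the path; C3-C5 is 2.15 Å long (bond order 0.21), C2-O6 is 2.30 Å long (0.08).

The point at 76% of that stretch is not the path's end: its energy stands 34.5 kcal/mol above the minimum at the product end of the path. For the whole step, the calculation gives a reaction energy of -14.2 kcal/mol in electronic energy between the minima at the two ends of the path at B3LYP-D3(BJ)/def2-SVP in the gas phase.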